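Which bonds change in this step, and what sits at the atoms that carry them?

Start from the drawing, and take your time with the labels: `Fc1ccc([C@H:7]([CH:5]=[CH2:2])[O:8][C:6]#[N:9])cc1>>Fc1ccc(/[CH:7]=[CH:5]/[CH2:2][N:9]=[C:6]=[O:8])cc1`. On the left, C7 bears one hydrogen, a para-fluorophenyl ring, a vinyl group made of C5 and C2, and the oxygen O8. That oxygen carries a cyano group, in which C6 is triple-bonded to N9, and the whole molecule is an allylic cyanate with C7 drawn as a stereocentre. C2 is the methylene end of the vinyl group. On the right stands an isocyanate: N9 sits on C2, and the atoms N9, C6 and O8 are joined by two double bonds. C7 and C5 are now the two carbons of an alkene drawn trans, with the ring on C7. As drawn, from left to right, this step is a [3,3]-sigmatropic rearrangement of an allylic cyanate or thiocyanate to an isocyanate or isothiocyanate. Now compare the two sides, bond by bond. N9-C2 forms, joining the nitrogen of the cyano group to the methylene end. O8-C7 breaks, parting the oxygen from the carbon that bears the ring. C5-C2 drops to a single bond, and C7-C5 rises to a double bond. C6-O8 rises to a double bond too, while N9-C6, drawn triple on the left, is drawn double on the right.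

By reaction energy is meant the difference between the reactant and the product, each at its lowest located minimum; the energies are electronic, in the gas phase; the geometries come from B3LYP-D3(BJ)/def2-SVP and stay the same at both levels. For this step the calculation gives a reaction energy of -34.1 kcal/mol at B3LYP-D3(BJ)/def2-SVP and of -27.9 kcal/mol at ωB97M-V/def2-TZVP, a shift of +6.2 kcal/mol. Within the class, over 378 counted steps, the median shift is +5.6 kcal/mol and eight of ten fall between +2.3 kcal/mol and +8.8 kcal/mol; this step, one of those counted, lies inside that span. Given a further step of the class, the class's rule gives its reaction energy at ωB97M-V/def2-TZVP as the one at B3LYP-D3(BJ)/def2-SVP plus 5.6 kcal/mol, allowing 3.3 kcal/mol, that span's farthest reach from its median; that margin is on the change of level alone. For this step the rule yields -34.1 kcal/mol plus 5.6 kcal/mol, that is -28.5 kcal/mol, against -27.9 kcal/mol at ωB97M-V/def2-TZVP; the difference, 0.6 kcal/mol, is inside the margin.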